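How high is the barrier of this step, and how much does that number depend on the level of theory?

Look at the drawing before any energy: `COC(=O)C[C:1](C)([CH3:3])[Se@:6](C)=[O:8]>>COC(=O)C[C:1](C)=[CH2:3].C[Se:6][OH:8]`. C1 bears four groups: Se6, the methyl carbon C3, a second methyl group, and a methylene group that leads on to the methyl ester. Se6 carries a methyl group of its own and is drawn with a double bond to O8. O8 is the atom that ends up holding the former H3, and H3 starts out on C3, the neighbour of C1.

Now read across the arrow. The H3-C3 bond breaks, the H3-O8 bond forms, and the C1-Se6 bond breaks. C3-C1 rises to a double bond, which gives the unsaturated ester on the right, Se6-O8 drops to a single bond, and Se6 leaves with its methyl group and with O8, now carrying the former H3. The step drawn here, read from left to right, is a selenoxide syn elimination.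

The saddle point and the minima on both sides were optimised at B3LYP-D3(BJ)/def2-SVP. Every other level here is a single point on those geometries. That leaves three questions for you. What does a change of basis set alone do to the barrier of this one saddle point? What do the two levels with another functional and another basis set do to it? And where does each barrier then stand?

One convention comes ahead of the numbers: unless something else is named, an energy here is an electronic energy at B3LYP-D3(BJ)/def2-SVP in the gas phase and a barrier is counted from the reactant at its lowest located minimum.

Take the change of basis set alone: from B3LYP-D3(BJ)/def2-SVP to B3LYP-D3(BJ)/def2-TZVP//B3LYP-D3(BJ)/def2-SVP the barrier, counted from the reactant at its lowest located minimum, rises by 3.1 kcal/mol; both barriers are in electronic energy in the gas phase. The next level changes both parts of its name: from B3LYP-D3(BJ)/def2-SVP to M06-2X/def2-TZVP//B3LYP-D3(BJ)/def2-SVP the barrier, counted from the reactant at its lowest located minimum, rises by 7.1 kcal/mol; both barriers are in electronic energy in the gas phase. The third level changes both parts as well: from B3LYP-D3(BJ)/def2-SVP to ωB97X-D/def2-TZVP//B3LYP-D3(BJ)/def2-SVP the barrier, counted from the reactant at its lowest located minimum, rises by 8.6 kcal/mol; both barriers are in electronic energy in the gas phase.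

Now for the barriers themselves, with the geometry's own level at the head and the others in the same order: the barrier in electronic energy above the reactant at its lowest located minimum in the gas phase, always with the saddle point and the minima on both sides as optimised at B3LYP-D3(BJ)/def2-SVP, comes to 16.6 kcal/mol at B3LYP-D3(BJ)/def2-SVP, 19.7 kcal/mol at B3LYP-D3(BJ)/def2-TZVP, 23.7 kcal/mol at M06-2X/def2-TZVP and 25.2 kcal/mol at ωB97X-D/def2-TZVP.

There remains the energy between the two sides of the arrow. The calculation arrives at a 4.6 kcal/mol reaction energy in electronic energy between the separate, relaxed molecules of the two sides at B3LYP-D3(BJ)/def2-SVP in the gas phase. With the basis set changed comes a 3.7 kcal/mol reaction energy in electronic energy between the separate, relaxed molecules of the two sides at B3LYP-D3(BJ)/def2-TZVP//B3LYP-D3(BJ)/def2-SVP in the gas phase. The next level in the order brings a 2.6 kcal/mol reaction energy in electronic energy between the separate, relaxed molecules of the two sides at M06-2X/def2-TZVP//B3LYP-D3(BJ)/def2-SVP in the gas phase. The final entry is a 4.0 kcal/mol reaction energy in electronic energy between the separate, relaxed molecules of the two sides at ωB97X-D/def2-TZVP//B3LYP-D3(BJ)/def2-SVP in the gas phase.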